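If I take this one saddle point to other levels of theory, how far does its barrier shift?

In `C/[N+:2]([O-:4])=[CH:8]/c1cccc(Cl)c1`, C8 carries a hydrogen and a chlorophenyl ring and is double-bonded to N2, while N2 bears a methyl group and O4, with a positive formal charge on N2 and a negative one on O4. In `CS[C:9]#[CH:5]`, C9 carries a sulfur with a methyl group on it, and C5, at the other end of the triple bond, carries a hydrogen. The product as drawn is `CS[C:9]1=[CH:5][C@@H:8](c2cccc(Cl)c2)[N:2](C)[O:4]1`, with C8, N2, O4, C9 and C5 joined in a five-membered ring. C8-C5 and O4-C9 are the two new bonds, C8-N2 drops to a single bond, and C9-C5 drops to a double bond. As drawn, from left to right, this step is a 1,3-dipolar cycloaddition of a nitrone to an alkyne. At the saddle point, the reacting atoms form a ring of five atoms.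

The saddle point and the minima on both sides were optimised at B3LYP-D3(BJ)/def2-SVP in gas phase, and every other level is a single point on those geometries. What does each of the other levels do to the barrier? What height does each level give? And what becomes of the reaction energy?

One thing before the numbers: energies are given in electronic energy at B3LYP-D3(BJ)/def2-SVP in the gas phase and a barrier is counted from the separated molecules, unless something else is named.

Take the shifts now, beginning with a change of basis set alone. Going from B3LYP-D3(BJ)/def2-SVP to B3LYP-D3(BJ)/6-31G(d)//B3LYP-D3(BJ)/def2-SVP, in electronic energy in the gas phase, moves the barrier, counted from the separated molecules, by 0.8 kcal/mol: the two values count as about the same. A second basis set comes next. Going from B3LYP-D3(BJ)/def2-SVP to B3LYP-D3(BJ)/def2-TZVP//B3LYP-D3(BJ)/def2-SVP, in electronic energy in the gas phase, raises the barrier, counted from the separated molecules, by 5.0 kcal/mol. Next in line, going from B3LYP-D3(BJ)/def2-SVP to B3LYP/6-31G(d)//B3LYP-D3(BJ)/def2-SVP, in electronic energy in the gas phase, raises the barrier, counted from the separated molecules, by 7.7 kcal/mol. The last two levels bring in another functional. On the basis set of the geometry, going from B3LYP-D3(BJ)/def2-SVP to PBE0-D3(BJ)/def2-SVP//B3LYP-D3(BJ)/def2-SVP, in electronic energy in the gas phase, lowers the barrier, counted from the separated molecules, by 1.4 kcal/mol. To close the series, going from B3LYP-D3(BJ)/def2-SVP to PBE0-D3(BJ)/def2-TZVP//B3LYP-D3(BJ)/def2-SVP, in electronic energy in the gas phase, raises the barrier, counted from the separated molecules, by 3.1 kcal/mol.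

Now the heights, level by level in the same order. The geometry's own level is the starting point, and for this saddle point the calculation gives a 9.3 kcal/mol barrier at B3LYP-D3(BJ)/def2-SVP in the gas phase, in electronic energy, above the separated molecules. The first single point yields an 8.5 kcal/mol barrier at B3LYP-D3(BJ)/6-31G(d)//B3LYP-D3(BJ)/def2-SVP in the gas phase, in electronic energy, above the separated molecules. With the second basis set, the same structures carry a 14.3 kcal/mol barrier at B3LYP-D3(BJ)/def2-TZVP//B3LYP-D3(BJ)/def2-SVP in the gas phase, in electronic energy, above the separated molecules. Next comes a 17.0 kcal/mol barrier at B3LYP/6-31G(d)//B3LYP-D3(BJ)/def2-SVP in the gas phase, in electronic energy, above the separated molecules. The other functional then brings a 7.9 kcal/mol barrier at PBE0-D3(BJ)/def2-SVP//B3LYP-D3(BJ)/def2-SVP in the gas phase, in electronic energy, above the separated molecules. The series ends with a 12.4 kcal/mol barrier at PBE0-D3(BJ)/def2-TZVP//B3LYP-D3(BJ)/def2-SVP in the gas phase, in electronic energy, above the separated molecules.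

What of the two ends of the step, from the separate molecules to the closed ring? The geometry's own level assigns the step a reaction energy of -44.6 kcal/mol at B3LYP-D3(BJ)/def2-SVP in the gas phase, in electronic energy, between the separate, relaxed molecules of the two sides. The first single point has a reaction energy of -46.9 kcal/mol at B3LYP-D3(BJ)/6-31G(d)//B3LYP-D3(BJ)/def2-SVP in the gas phase, in electronic energy, between the separate, relaxed molecules of the two sides. Next stands a reaction energy of -37.4 kcal/mol at B3LYP-D3(BJ)/def2-TZVP//B3LYP-D3(BJ)/def2-SVP in the gas phase, in electronic energy, between the separate, relaxed molecules of the two sides. The following level yields a reaction energy of -40.1 kcal/mol at B3LYP/6-31G(d)//B3LYP-D3(BJ)/def2-SVP in the gas phase, in electronic energy, between the separate, relaxed molecules of the two sides. For the other functional, the computed values are a reaction energy of -52.0 kcal/mol at PBE0-D3(BJ)/def2-SVP//B3LYP-D3(BJ)/def2-SVP in the gas phase, in electronic energy, between the separate, relaxed molecules of the two sides and a reaction energy of -46.6 kcal/mol at PBE0-D3(BJ)/def2-TZVP//B3LYP-D3(BJ)/def2-SVP in the gas phase, in electronic energy, between the separate, relaxed molecules of the two sides.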